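In `O=[C:7]=[CH2:8].CC[C:9]#[C:5]N(C)C(C)=O>>CC[C:9]1=[C:5](N(C)C(C)=O)[C:7](=O)[CH2:8]1` the bonds to make are C8-C9 and C7-C5, and what has to give is one bond out of the double bond C8-C7 and one out of the triple bond C5-C9. As drawn, from left to right, this step is a [2+2] cycloaddition of a ketene with an alkyne to a cyclobutenone.

The ketene is `O=[C:7]=[CH2:8]`. C7 is its middle carbon, double-bonded to oxygen on one side and to C8 on the other, and C8 is a bare methylene end with two hydrogens and no other group. The alkyne is `CC[C:9]#[C:5]N(C)C(C)=O`. Its triple bond runs between C9 and C5, and the two ends carry different groups. C9 bears an ethyl group. C5 bears a nitrogen, and that nitrogen carries a methyl group and an acetyl group, so an amide nitrogen sits directly on the alkyne carbon. Neither partner has a ring, and neither has a formal charge as drawn.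

The labels fix how the ends pair up: the methylene end C8 meets the ethyl-bearing C9, and the carbonyl carbon C7 meets the nitrogen-bearing C5. C8-C9 forms, and C7-C5 forms in the same step. C8-C7 drops to a single bond, and C5-C9 goes from a triple to a double bond. The oxygen stays on C7, the amide nitrogen stays on C5, and the hydrogens stay where they are. What is new in the product `CC[C:9]1=[C:5](N(C)C(C)=O)[C:7](=O)[CH2:8]1` is a four-membered carbon ring holding a ketone at C7, with a ring double bond between C5 and C9 that carries the amide nitrogen at C5 and the ethyl group at C9.

Electronic energies in the gas phase, barriers from the separated molecules; both levels on geometries from B3LYP-D3(BJ)/def2-SVP. This step's barrier reads 27.3 kcal/mol at M06-2X/def2-TZVP and 25.7 kcal/mol at ωB97M-V/def2-TZVP, a move by -1.6 kcal/mol. For that change the class's median is -0.8 kcal/mol over 51 steps computed alike; eight of ten lie between -1.4 kcal/mol and +0.3 kcal/mol; this step lies under the lower end of that span. The barrier at M06-2X/def2-TZVP with the class's median added came within 1.1 kcal/mol of the barrier at ωB97M-V/def2-TZVP in eight of ten or more of these steps: allow for as much on a next step of the class. For this step the sum is 26.5 kcal/mol and the barrier at ωB97M-V/def2-TZVP 25.7 kcal/mol: 0.8 kcal/mol apart, within the allowance; the allowance is the longer of the span's two sides, so a step beyond the span's nearer end can still lie within the allowance; taken as it is, the barrier at M06-2X/def2-TZVP misses that at ωB97M-V/def2-TZVP by 1.6 kcal/mol; this step is itself among the 51 steps counted.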